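Which bonds change in `COC(=O)[C:7]1=[C:8]([N+](=O)[O-])[CH2:1][N:2]=[N:5][CH2:6]1>>COC(=O)[C:7]([C:8]([N+](=O)[O-])=[CH2:1])=[CH2:6].[N:2]#[N:5]`, and how high is the barrier?

Start with the bonds that must break: C1-N2 and C6-N5, the two ring bonds that hold the pair of nitrogen atoms to carbon. The step drawn here, read from left to right, is a retro-Diels-Alder loss of dinitrogen from a 3,6-dihydropyridazine to a diene.

Now take the reactant atom by atom. It holds a single six-membered ring, and a walk around it passes through C7, C8, C1, N2, N5 and C6, then back to C7. The ring has two double bonds as drawn, C8-C7 and N5-N2. C1 and C6 are methylene carbons, each with two hydrogens, and each is joined to one ring nitrogen: C1 to N2 and C6 to N5. C7 and C8 are neighbours, and each carries a group. C7 bears the methyl ester group, attached through its carbonyl carbon. C8 bears the nitro group, attached through its nitrogen and drawn with a positive nitrogen and a negative oxygen. N2 and N5 carry nothing beyond their ring bonds.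

When C1-N2 and C6-N5 break, the ring opens and the two nitrogens leave as one molecule. N5-N2 rises to a triple bond. C1-C8 rises to a double bond, C7-C6 rises to a double bond, and C8-C7 drops to a single bond. The carbon product is the open-chain diene `[CH2:6]=[C:7]([C:8](=[CH2:1])[N+](=O)[O-])C(=O)OC`: its new double bonds end in methylene groups at C1 and C6, while C8 still bears the nitro group and C7 the ester group. The other product is dinitrogen, `N#N`.

Barriers from the reactant at its lowest located minimum, in electronic energy, in the gas phase, on geometries optimised at B3LYP-D3(BJ)/def2-SVP.

This step's barrier is 9.2 kcal/mol at B3LYP-D3(BJ)/def2-SVP and 7.5 kcal/mol at B3LYP-D3(BJ)/def2-TZVP: it moves by -1.7 kcal/mol.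

The class's own record, 326 steps computed alike: a median move of -1.7 kcal/mol, eight of ten from -2.0 kcal/mol to -1.2 kcal/mol: this step lies inside that span.

A next step of this class computed alike: its barrier at B3LYP-D3(BJ)/def2-SVP plus the class's median, give or take 0.5 kcal/mol, is what to expect at B3LYP-D3(BJ)/def2-TZVP: it held in eight of ten or more of these steps.

On this step itself 9.2 kcal/mol with the median added gives 7.5 kcal/mol, 0.0 kcal/mol from the 7.5 kcal/mol at B3LYP-D3(BJ)/def2-TZVP: within that allowance.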